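`C[N+:9](=[CH2:1])[N-:5]C(=O)C(F)(F)F.CO[C:8](C)=[CH2:3]`

Take the bonds that have to be made, class. Two bonds form, C1-C8 and N5-C3. Two drawn double bonds change as well: C1-N9 drops to a single bond, and C8-C3 drops to a single bond. Write the reaction on the board and read it with me: `C[N+:9](=[CH2:1])[N-:5]C(=O)C(F)(F)F.CO[C:8](C)=[CH2:3]>>CO[C@@:8]1(C)[CH2:1][N:9](C)[N:5](C(=O)C(F)(F)F)[CH2:3]1`

As drawn, from left to right, this step is a 1,3-dipolar cycloaddition of an azomethine imine to an alkene.

On the left, C1 is a methylene end, joined by a double bond to N9. N9 bears a methyl group and a formal positive charge. Its other neighbour is N5, which bears a formal negative charge and a carbonyl group, and that carbonyl carbon carries the trifluoromethyl group. The other partner is an alkene: C8 bears a methoxy group and a methyl group, and C3 is its methylene end. On the right, C1 is joined to C8 and N5 is joined to C3. Walk round the new ring and you meet C8, C1, N9, N5 and C3. The ring of the drawn product is five-membered, with its two nitrogen atoms side by side. In the drawing, the formal charges on N9 and N5 are gone. The transition state on this path has the exo shape. Endo and exo go by the alkene's methyl group here, and not by its ether group.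

Now settle the conventions: the level is B3LYP-D3(BJ)/def2-SVP in the gas phase and the energies are given in electronic energy, unless something else is named; a barrier is counted from the complex of the two partners. For the bonds, by bond order is meant the Wiberg bond order in the IAO basis.

Keep your eye on two pairs of atoms, C1 with C8 and N5 with C3: 1% into the stretch of the path in which the bonds change, the electronic energy at B3LYP-D3(BJ)/def2-SVP in the gas phase stands at 10.0 kcal/mol above the complex of the two partners; C1-C8 is 2.71 Å long (bond order 0.06), N5-C3 is 2.62 Å long (0.05).

Where does the transition state lie? The transition state is reached at 45% of the stretch of the path in which the bonds change. How much of their change in bond order have the two forming bonds made by then? The two forming bonds have made 36% of their change in bond order at the transition state, on average: by that measure (under 40% early, over 60% late) it is early; where it lies on the way, in per cent of the stretch, is another measure.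

How high is the barrier? The calculation gives a barrier of 19.2 kcal/mol at B3LYP-D3(BJ)/def2-SVP in the gas phase, in electronic energy, above the complex of the two partners. Beside it stands a barrier of 23.5 kcal/mol at ωB97M-V/def2-TZVP//B3LYP-D3(BJ)/def2-SVP in the gas phase, in electronic energy, above the complex of the two partners. The path has a single stage.

Look again at the pairs C1 with C8 and N5 with C3: 97% into the stretch of the path in which the bonds change, the electronic energy at B3LYP-D3(BJ)/def2-SVP in the gas phase stands at 13.3 kcal/mol below the complex of the two partners; C1-C8 is 1.56 Å long (bond order 0.94), N5-C3 is 1.66 Å long (0.87).

At 97% of that stretch the path is not yet at its end: the energy there lies 16.5 kcal/mol above the minimum at the product end of the path. The step comes out with a -29.8 kcal/mol reaction energy at B3LYP-D3(BJ)/def2-SVP in the gas phase, in electronic energy, between the minima at the two ends of the path.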